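The question: in the step `[BH3-:3][NH3+:6].C/[N:8]=[CH:2]/c1cccc(C#N)c1>>[BH2:3][NH2:6].C[NH:8][CH2:2]c1cccc(C#N)c1`, which bonds change between which named atoms, and what barrier belongs to it?

The left side holds two molecules. In `[BH3-:3][NH3+:6]`, boron B3 and nitrogen N6 are joined by a single bond; B3 carries three hydrogens, H3 among them, and a formal negative charge, while N6 carries three hydrogens, H6 among them, and a formal positive charge. In `C/[N:8]=[CH:2]/c1cccc(C#N)c1`, the reacting atoms are the two ends of the double bond C2-N8. N8 bears a methyl group; C2 bears one hydrogen and a benzene ring, and that ring carries a cyano group in the meta position to C2. Neither C2 nor N8 carries a formal charge.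

The step drawn here, read from left to right, is a transfer of two hydrogens from an amine borane to an imine.

One hydrogen comes from each end of the boron-nitrogen unit, and one goes to each end of the imine double bond. H3 starts on boron and ends on carbon: B3-H3 breaks and H3-C2 forms. H6 starts on N6 and ends on N8: H6-N6 breaks and H6-N8 forms. Two bonds form and two break, and C2-N8 drops to a single bond in the same step. The cyano group, the ring and the methyl group are drawn alike on both sides.

New on the right are `[BH2:3][NH2:6]`, in which B3 and N6 each bear two hydrogens and no formal charge, and `C[NH:8][CH2:2]c1cccc(C#N)c1`, a secondary amine in which C2 bears two hydrogens and N8 bears the former H6.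

The geometries come from B3LYP-D3(BJ)/def2-SVP; the barriers, electronic energies in the gas phase, count from the separated molecules. Between B3LYP-D3(BJ)/def2-SVP and ωB97M-V/def2-TZVP this step's barrier moves by +7.1 kcal/mol: from 6.6 kcal/mol to 13.7 kcal/mol. Eight of ten of the 44 steps of its class computed alike show a move between +6.5 kcal/mol and +8.5 kcal/mol, with a median of +7.1 kcal/mol: this step lies inside that span. Add the class's median to a barrier at B3LYP-D3(BJ)/def2-SVP: in eight of ten or more of these steps the sum lay within 1.4 kcal/mol of the barrier at ωB97M-V/def2-TZVP; on a next step of the class allow for as much. Held against this step: the sum, 13.7 kcal/mol, lies 0.0 kcal/mol from the barrier at ωB97M-V/def2-TZVP, 13.7 kcal/mol: inside the allowance.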